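Start with the bonds, and read them off this reaction as drawn: `O=C(C(F)(F)F)/[CH:5]=[S+:9]/[O-:6].C[C:3]#[C:8]c1ccoc1>>C[C:3]1=[C:8](c2ccoc2)[O:6][S:9][C@H:5]1C(=O)C(F)(F)F`. Two bonds form, C5-C3 and O6-C8, and they close a ring of five atoms: C3, C8, O6, S9 and C5. C5-S9 drops to a single bond in the product. C3-C8, drawn as a triple bond in the partner, is drawn as a double bond in the ring. Does any bond break outright in the drawing? No: S9 and O6 are joined on both sides of the arrow, and so are C5 and S9.

Now for the one change. The reaction above has a 3-furyl group on C8, brought in by `C[C:3]#[C:8]c1ccoc1`. Replace that group with bromine and you have the bromo member, with `C[C:3]#[C:8]Br` as the partner, while `O=C(/C=[S+]/[O-])C(F)(F)F` stays as it is. Where does the varied group sit? Directly on C8, an atom that takes on a new bond, and next to C3, which takes on the other one.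

You have three questions to carry along. What becomes of the barrier? What becomes of O6-C8, the new bond at the changed atom? And what becomes of C5-C3, the new bond one atom away?

We need energies for the barrier. The setting, unless another is named: electronic energy, ωB97M-V/def2-TZVP//B3LYP-D3(BJ)/def2-SVP, the gas phase, with a barrier measured from the separated molecules. What does the swap do? In the calculation, going from the bromo member to the 3-furyl member lowers the barrier in electronic energy above the separated molecules at ωB97M-V/def2-TZVP//B3LYP-D3(BJ)/def2-SVP in the gas phase by 1.3 kcal/mol, from 24.4 kcal/mol to 23.1 kcal/mol.

Now go to the two transition states and take the new bonds one at a time. The bond orders are of Wiberg's kind, in the IAO basis, at B3LYP-D3(BJ)/def2-SVP. Begin at the changed atom: how long is O6-C8 there? In the optimised structures, O6-C8 at the transition state of the 3-furyl member, 2.24 Å, is longer than that bond at the transition state of the bromo member, 2.12 Å. And how much of its change in bond order has it made? Here the share of its change in bond order that O6-C8 has made at the transition state of the bromo member, 28%, and that at the transition state of the 3-furyl member, 24%, are about the same.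

Then move over to C5-C3. How long is that one? At the two saddle points, C5-C3 at the transition state of the bromo member, 2.30 Å, is longer than that bond at the transition state of the 3-furyl member, 2.17 Å. And its share of the change? The share of its change in bond order that C5-C3 has made at the transition state of the 3-furyl member, 36%, is larger than that at the transition state of the bromo member, 30%.

Now set the two new bonds of one structure against each other. C5-C3 and O6-C8 are about equally far along at the transition state of the bromo member. Where do these saddle points lie on the path? The transition state is early in both members.

Where does the step end? The reaction energy in electronic energy between the separate, relaxed molecules of the two sides at ωB97M-V/def2-TZVP//B3LYP-D3(BJ)/def2-SVP in the gas phase for the 3-furyl member, -51.3 kcal/mol, is higher than that for the bromo member, -55.1 kcal/mol.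

Take one more look at the barriers, now at the level of the geometries. The barrier in electronic energy above the separated molecules at B3LYP-D3(BJ)/def2-SVP in the gas phase for the bromo member, 12.9 kcal/mol, is higher than that for the 3-furyl member, 11.5 kcal/mol.

And the O6-C8 distance at the transition state: does it go along with the barrier in this pair?

In this pair the lower barrier in electronic energy above the separated molecules at ωB97M-V/def2-TZVP//B3LYP-D3(BJ)/def2-SVP in the gas phase goes with the longer O6-C8 distance at the transition state.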